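Reading the groups off the drawing first, `CC/[CH:7]=[N+:2](/C)[O-:6].N#C[C:4]#[C:1]C#N>>CC[C@@H:7]1[N:2](C)[O:6][C:1](C#N)=[C:4]1C#N`: C7 carries an ethyl group and one hydrogen, N2 carries a methyl group, O6 carries nothing further, and C4 and C1 each carry one cyano group.

The step drawn here, read from left to right, is a 1,3-dipolar cycloaddition of a nitrone to an alkyne.

Two molecules stand on the left. In the nitrone, C7 is double-bonded to N2, and N2 is single-bonded to O6, with a formal positive charge on N2 and a formal negative charge on O6. The alkyne has a triple bond between C4 and C1, and its only other atoms are those of the two cyano groups. One molecule stands on the right: a five-membered ring that reads C7, N2, O6, C1, C4 and back to C7, with no formal charges. Two bonds are new on the product side: C7-C4 joins the nitrone carbon to one alkyne carbon, and O6-C1 joins the nitrone oxygen to the other. No bond is gone outright as drawn. C7-N2 is a single bond on the product side, and C4-C1 is a double bond there. C7 now has four different neighbours, namely the ethyl group, hydrogen, N2 and C4, and the product is drawn with one configuration at that centre.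

One set of geometries, optimised at B3LYP-D3(BJ)/def2-SVP, serves both levels; the comparison is of electronic energies in the gas phase; by reaction energy is meant the difference between the separate, relaxed molecules of the two sides. For this step the calculation gives a reaction energy of -40.3 kcal/mol at B3LYP/def2-SVP and of -48.3 kcal/mol at B3LYP-D3(BJ)/def2-SVP: a shift of -8.0 kcal/mol. Within the class, over 416 counted steps, the shift has its median at -6.9 kcal/mol; -8.7 kcal/mol to -5.4 kcal/mol holds eight of ten; this step, one of those counted, lies inside that span. On a further step of the class, the class's rule gives that step's reaction energy at B3LYP-D3(BJ)/def2-SVP as the one at B3LYP/def2-SVP less 6.9 kcal/mol, usually to within 1.8 kcal/mol, that span's farthest reach from its median; what the margin covers is the shift's spread among the counted steps, not the error of either level. For this step the rule yields -40.3 kcal/mol less 6.9 kcal/mol, that is -47.2 kcal/mol; the calculation at B3LYP-D3(BJ)/def2-SVP has -48.3 kcal/mol; the two values lie 1.1 kcal/mol apart, inside the margin.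

How often such an estimate holds was counted on some computed cases of the class; for further cases it may hold less often.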